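`C[C:10]#[N+:2][C-:7](c1ccco1)[CH:9]=[C:3](C)[CH3:6]>>C/[CH:10]=[N:2]/[C:7](c1ccco1)=[CH:9]\[C:3](C)=[CH2:6]`

`C[C:10]#[N+:2][C-:7](C#N)[CH:9]=[C:3](C)[CH3:6]>>C/[CH:10]=[N:2]/[C:7](C#N)=[CH:9]\[C:3](C)=[CH2:6]`

The two reactions drawn here belong to one class: read from left to right, each is a [1,6] shift of hydrogen from a methyl group, cis to the dipole on the far carbon of the vinyl group, to the nitrile carbon of a C-vinyl nitrile ylide, giving a 2-azatriene.

Both members share one reacting frame. C10 carries a methyl group and is triple-bonded to N2, which bears the formal positive charge. N2 is joined to C7, which bears the formal negative charge. C7 also holds the vinyl carbon C9, and C9 is double-bonded to C3. C3 carries two methyl groups, and the carbon of one of them is C6. In both members the H6-C10 bond forms and the H6-C6 bond breaks. C6-C3 rises to a double bond, C9-C7 rises to a double bond, and C3-C9 drops to a single bond. The one group that differs stands on C7. In the 2-furyl member it is a five-membered ring of four carbons and one oxygen, attached through the ring carbon next to the oxygen. In the cyano member it is a carbon triple-bonded to nitrogen. C7 is neither end of the shift: it is joined to N2, which is joined to C10, and it is one end of C9-C7. Each product is an open chain: C10, holding H6 and its methyl group, is double-bonded to N2, and C6 is a methylene end. C3 keeps its other methyl group, and C7 keeps the group of its member.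

Gaps of 1.0 kcal/mol or less are left uncalled; either member's barrier starts from the reactant at its lowest located minimum; no structure is optimised anew in the solvent model: the geometries are the gas-phase ones; all barriers here are electronic energies from one level, B3LYP-D3(BJ)/def2-SVP.

For the 2-furyl member the barrier in the gas phase is 11.2 kcal/mol, for the cyano member it is 12.4 kcal/mol: the two lie 1.2 kcal/mol apart, and the 2-furyl member has the lower barrier.

In a conductor-like polarizable continuum model of toluene the calculation gives 11.6 kcal/mol for the 2-furyl member and 12.4 kcal/mol for the cyano member; with 0.8 kcal/mol between the two, the barriers are too close to call.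

Set against the gas phase, the conductor-like model of toluene moves the 2-furyl member's barrier by +0.4 kcal/mol and the cyano member's by 0.0 kcal/mol; the gap, the cyano member's barrier less the 2-furyl member's, goes from +1.2 kcal/mol to +0.8 kcal/mol: a move of 0.4 kcal/mol.

Taking the counted pairs of the class together, 123 pairs of 113 reactions, barriers move by 0.6 kcal/mol in the median, gaps by 0.1 kcal/mol, each taken without its sign; in eight of ten pairs the gap moves by 0.3 kcal/mol at most; 40 of the pairs have a gap that is called in the gas phase: in the conductor-like model of toluene the order is kept in 35 of these, turned round in none and too close to call in 5; the class's count takes in this pair too.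

If a further pair of this class is in question, the gap in the gas phase stands for the gap in the conductor-like model of toluene, give or take 0.3 kcal/mol in eight cases of ten; a barrier by itself moves by 0.6 kcal/mol in the median, at least twice as far as a gap (0.1 kcal/mol); these numbers are on the change of medium alone, not on how true the continuum model is.

For this pair the gap's move is 0.4 kcal/mol: beyond the 0.3 kcal/mol that covers eight cases of ten; and the order that is called in the gas phase cannot be called in the conductor-like model of toluene.

How often such an estimate holds was counted on some computed cases of the class; for further cases it may hold less often.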